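Look at the groups around the ring in this reaction, everyone: `COc1cccc([C@@H:6]2[N:7]=[C:1](OC)[CH2:4]2)c1>>COc1cccc(/[CH:6]=[N:7]/[C:1](OC)=[CH2:4])c1`. The reactant holds a four-membered ring with one nitrogen in it. C1 carries a methoxy group and stands double-bonded to N7. C6 carries a hydrogen and a meta-methoxyphenyl ring, while C4 is a plain methylene carbon lying between C1 and C6.

As drawn, from left to right, this step is a four-electron ring opening of a 1-azetine.

What has to happen? C4-C6 breaks, and that is the one bond drawn as breaking. In the same step, C4-C1 rises to a double bond, N7-C6 rises to a double bond, and C1-N7 drops to a single bond. So you have three questions to put to the calculation: how far does the breaking bond stretch, how far have the other bonds moved, and does charge shift between C4 and C6?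

Start with the stretch. The optimised path runs from a C4-C6 distance of 1.57 Å at the reactant end of the path to a C4-C6 distance of 2.16 Å at the transition state. How much of that bond remains? Bond orders are Wiberg bond orders in the IAO basis and charges are IAO charges, at B3LYP-D3(BJ)/def2-SVP. The calculation has a bond order of 0.53 for C4-C6 at the transition state, and C4-C6 stands at 48% of its change in bond order. And the three bonds that change order? There you find a bond order of 1.25 for C4-C1, a bond order of 1.25 for N7-C6 and a bond order of 1.49 for C1-N7.

Where does this structure lie between reactant and product? The transition state is central. Is there any stop on the way? The path runs in one stage.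

Now the two ends of the breaking bond. On one end you have C4 with a charge of -0.29 e at the reactant end of the path and C4 with a charge of -0.39 e at the transition state. On the other end you have C6 with a charge of 0.02 e at the reactant end of the path and C6 with a charge of 0.06 e at the transition state.

How high is the climb? Energies are given in enthalpy at ωB97M-V/def2-TZVP//B3LYP-D3(BJ)/def2-SVP in the gas phase, unless something else is named, and a barrier is counted from the reactant at its lowest located minimum. The calculation gives a barrier in enthalpy above the reactant at its lowest located minimum at ωB97M-V/def2-TZVP//B3LYP-D3(BJ)/def2-SVP in the gas phase that comes to 31.7 kcal/mol. And where does the step end? The path closes with a 0.3 kcal/mol reaction energy in enthalpy between the separate, relaxed molecules of the two sides at ωB97M-V/def2-TZVP//B3LYP-D3(BJ)/def2-SVP in the gas phase.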